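Which bonds have to be made and broken in `COC(=O)CC[C@@H:4]([CH2:2]C)[O:3][C:7](SC)=[S:1]>>COC(=O)CC/[CH:4]=[CH:2]\C.CS[C:7](=[O:3])[SH:1]`?

As drawn, from left to right, this step is a Chugaev elimination.

Take the bonds by their labels: H2-S1 forms, H2-C2 breaks and C4-O3 breaks. On the left stands one molecule, a six-carbon chain with a methyl ester at one end and a methyl group at the other. C2 is the methylene carbon joined to that terminal methyl group, and it holds H2. C4, its neighbour, is a stereocentre as drawn; it bears one hydrogen, the arm leading to the ester, and O3. O3 links C4 to C7, the central carbon of a xanthate, and C7 also holds S1 as a thiocarbonyl sulfur and a methylthio group. On the right stand two molecules. One is an alkene with the same methyl ester: C2-C4 rises to a double bond, drawn with the methyl group and the ester arm cis. The other is built around C7: O3-C7 rises to a double bond, C7-S1 drops to a single bond, and S1 now bears the former H2 as a thiol. At the transition state, the six atoms H2, S1, C7, O3, C4 and C2 make up a ring.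

Reaction energies are differences between the separate, relaxed molecules of the two sides; both levels are run on one set of geometries, from B3LYP-D3(BJ)/def2-SVP; all energies are electronic energies in the gas phase.

From B3LYP-D3(BJ)/def2-SVP to ωB97M-V/def2-TZVP this step's reaction energy goes from 18.2 kcal/mol to 15.6 kcal/mol, a shift of -2.6 kcal/mol.

In this class, with 224 steps counted, the shift has a median of -2.2 kcal/mol, eight of ten from -3.4 kcal/mol to -0.6 kcal/mol; this step, one of those counted, lies inside that span.

For a further step of this class, take 2.2 kcal/mol off its reaction energy at B3LYP-D3(BJ)/def2-SVP to estimate the one at ωB97M-V/def2-TZVP, give or take 1.6 kcal/mol (how far that span reaches from its median); the margin tells how well the one level can stand in for the other in this class, not how accurate either is; in this class the margin exceeds half of the median shift (1.6 kcal/mol against 2.2 kcal/mol): eight of ten counted steps shift the same way, by anything from -3.4 kcal/mol to -0.6 kcal/mol, so the rule gives the direction rather than the size.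

Applied to this step, the rule turns 18.2 kcal/mol into 16.0 kcal/mol (less 2.2 kcal/mol), where ωB97M-V/def2-TZVP gives 15.6 kcal/mol, a gap of 0.4 kcal/mol, inside the margin; if the 2.2 kcal/mol is left out, the gap comes to 2.6 kcal/mol.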